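`C/[CH:3]=[NH+:8]\[CH-:5]N.C[CH2:9]C`

Student: In this addition of propane to the small ylide, which bonds change, where along the path does the top of the climb lie, and does the hydrogen move while the new carbon-carbon bond closes?

Tutor: Start with the ring of five atoms in which everything happens: C3, N8, C5, C9 and H9. Three of them come from the first partner, `C/[CH:3]=[NH+:8]\[CH-:5]N`, where N8 stands between C3 and C5, carries the formal positive charge and is drawn with a double bond to C3, while C5 carries the formal negative charge and an amino group. The other two come from propane, `C[CH2:9]C`, whose middle carbon C9 holds H9. Compare this with the product, `C[CH2:3][NH:8][CH:5](N)[CH:9](C)C`. There C9 is attached to C5, and the former H9 sits on C3. So C5-C9 forms, C3-H9 forms, and C9-H9 breaks. The formal charges are gone in the product, and C3-N8 drops to a single bond.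

That leaves your questions open, and I will put them a little more sharply. How high is the climb? Where in the stretch of bond changes does the transition state stand? Does H9 leave C9 while it arrives at C3, or are these separate events? And how far has C5-C9 come at the top?

Two conventions are needed for what comes. On the bonding measures, the charges are IAO charges and the bond orders are of Wiberg's kind, in the IAO basis. On the energies, what follows is electronic energy at B3LYP-D3(BJ)/def2-SVP in the gas phase wherever nothing else is named, with each barrier counted from the complex of the two partners.

Now walk along the path to its top and look at three things in the ring: how far H9 stands from each of its two carbons, and how far C9 still is from C5. The calculation finds that at 25% of the stretch of the path in which the bonds change the electronic energy at B3LYP-D3(BJ)/def2-SVP in the gas phase is 32.5 kcal/mol above the complex of the two partners, with C5-C9 at 2.67 Å (bond order 0.25), C3-H9 at 1.35 Å (0.52), C9-H9 at 1.47 Å (0.43). Look at H9 there, held between C3 and C9, and read the two lengths and the two bond orders side by side. As for the position of the top, the transition state lies at 25% of the stretch of the path in which the bonds change. For the height of the climb, the path's own value is a barrier in electronic energy above the complex of the two partners at B3LYP-D3(BJ)/def2-SVP in the gas phase that comes to 32.5 kcal/mol. A second energy on the same geometry yields a barrier in electronic energy above the complex of the two partners at ωB97M-V/def2-TZVP//B3LYP-D3(BJ)/def2-SVP in the gas phase that comes to 34.5 kcal/mol.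

Your question on the hydrogen concerns its two bonds, the one being given up and the one being made. On these two, along the path C3-H9 and C9-H9 change together. What about the carbon-carbon bond at the top? Here at the transition state, C3-H9 is further along than C5-C9, and likewise at the transition state, C9-H9 is further along than C5-C9.

What remains is the product end of the stretch. The thing to look at now is the pair C5 and C9, with a glance at where H9 has settled and at the energy relative to the starting complex. In the computed path, at 99% of the stretch of the path in which the bonds change the electronic energy at B3LYP-D3(BJ)/def2-SVP in the gas phase is 12.4 kcal/mol below the complex of the two partners, with C5-C9 at 1.88 Å (bond order 0.82), C3-H9 at 1.11 Å (0.93), C9-H9 at 2.53 Å (0.01).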